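Look at the reaction on the board: `C[C@@H:6]1[CH2:4][O:1][C:5]1=O>>C[CH:6]=[C:5]=O.[CH2:4]=[O:1]`. Which groups sit on the labelled atoms? C6 bears a methyl group and one hydrogen, and it is the one stereocentre as drawn. C4, its neighbour, is a plain methylene. O1 is the ring oxygen of the ester group, bound to C4 and to C5. C5 is the carbonyl carbon, with its second oxygen outside the ring, and it closes the circuit back to C6. How many atoms is that? The lactone has a ring of four atoms.

Now look to the right of the arrow. Neither product has a ring. Formaldehyde holds C4 and O1. Methylketene holds C6, C5 and the carbonyl oxygen, with the methyl group still on C6. Which bonds must go? Those that join these two sets of atoms: C6-C4 breaks and O1-C5 breaks. These two bonds share no atom; they are opposite sides of the ring. The other two sides remain, C6-C5 and C4-O1, and what becomes of them? C6-C5 rises to a double bond, and C5 then carries two double bonds, one to C6 and one to its oxygen. C4-O1 rises to a double bond, and that is the carbonyl group of formaldehyde.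

Does any hydrogen move? No: C6 keeps its hydrogen and C4 keeps its two. In methylketene C6 has three neighbours, the methyl carbon, its hydrogen and C5, and the stereocentre is gone. Read from right to left, the same four changes join methylketene and formaldehyde into the lactone. How high is the saddle point of this split?

Each number in a solvent rests on single points at the gas-phase geometries, in electronic energy at B3LYP-D3(BJ)/def2-SVP, and is set against the gas phase; the barrier is counted from the minimum at the reactant end of the path; up to 0.5 kcal/mol counts as about the same. For this split the calculation finds a barrier of 56.5 kcal/mol in the gas phase. Acetonitrile raises the barrier by 1.5 kcal/mol in the conductor-like model and raises it by 2.1 kcal/mol in SMD. Toluene raises the barrier by 0.9 kcal/mol in the conductor-like model and raises it by 1.5 kcal/mol in SMD. Acetonitrile leaves the barrier 0.6 kcal/mol above where toluene leaves it, both in the conductor-like model. By charge is meant the IAO charge. The labelled atoms are C4, O1, C5 and C6, the atoms of the drawn lactone ring: C6-C4 and O1-C5 break, and C6-C5 and C4-O1 each rise to a double bond. At the transition state the labelled atoms bear 0.11 e more charge, signs aside, than at the reactant end of the path. Of every 100 steps computed alike whose labelled atoms bear over 0.10 e more charge, signs aside, at the transition state, acetonitrile in the conductor-like model lowers the barrier in 64, leaves it about the same in 20 and raises it in 16: this step is one of the 16 with the higher barrier; in SMD acetonitrile raises this step's barrier.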